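The step as drawn is `C[CH2:8][OH:3].c1coc([C:6](C2CC2)=[O:7])n1>>C[CH:8]=[O:3].c1coc([C@@H:6](C2CC2)[OH:7])n1`. As drawn, from left to right, this step is an uncatalysed transfer of two hydrogens from an alcohol to a carbonyl group. On the alcohol side, the molecule is ethanol: the reacting carbon C8 carries a methyl group, the oxygen O3 and the hydrogen H8, and O3 carries H3. On the carbonyl side, the molecule is a ketone: C6, double-bonded to O7, carries a cyclopropyl group and an oxazole ring, attached through the ring carbon that lies between the ring oxygen and the ring nitrogen. H8 passes from C8 to C6: H8-C8 breaks and H8-C6 forms. H3 passes from O3 to O7: O3-H3 breaks and H3-O7 forms. C8-O3 rises to a double bond, and the product on this side is acetaldehyde, `CC=O`. C6-O7 drops to a single bond, and O7 is now a hydroxyl oxygen. In the alcohol formed, `[OH:7][C@@H:6](c1ncco1)C1CC1`, C6 carries four different groups and is drawn with a defined configuration. The zero of every barrier is the separated molecules; the level is B3LYP-D3(BJ)/def2-SVP throughout, and the kind of energy is electronic; the structures are the gas-phase ones throughout, and a solvent model is laid on them in single-point calculations. For this step the calculation gives a barrier of 23.2 kcal/mol in the gas phase and of 24.5 kcal/mol in a conductor-like polarizable continuum model of toluene, a shift of +1.3 kcal/mol with the change of medium. In the class as counted, 249 steps, this change of medium moves the barrier by +1.4 kcal/mol in the median; +1.0 kcal/mol to +1.7 kcal/mol covers eight of ten steps; this step is one of the counted; it lies within that span. Where a further step of this class comes in, to get the barrier in the conductor-like model of toluene, add 1.4 kcal/mol to the one in the gas phase; the margin that goes with the estimate is 0.4 kcal/mol, the farthest that the span runs from its median; that margin is on the change of medium alone. Carried out on this step, the rule gives 23.2 kcal/mol plus 1.4 kcal/mol, that is 24.6 kcal/mol, while the conductor-like model of toluene gives 24.5 kcal/mol; the gap, 0.1 kcal/mol, lies inside the margin; had nothing been added, 1.3 kcal/mol would lie between the two. On the same geometries the more reliable ωB97M-V/def2-TZVP gives this step a gas-phase barrier of 31.2 kcal/mol.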